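Student: Which bonds change in this step, in what sequence, and how high is the barrier?

Tutor: Begin with the groups in the drawing: `FC(F)(F)c1cccc([C:1]2([C:5](=[O:9])[N-:8][Cl:2])CCC2)c1>>FC(F)(F)c1cccc([C:1]2([N:8]=[C:5]=[O:9])CCC2)c1.[Cl-:2]`. The left side holds a four-membered carbon ring. One ring carbon, C1, carries a benzene ring with a trifluoromethyl group and also the carbonyl carbon C5. C5 bears O9 and the anionic nitrogen N8, and N8 bears the chlorine Cl2. On the right, C1 carries N8, N8 is joined to C5, C5 is joined to O9, and chloride stands apart.

The step drawn here, read from left to right, is a Hofmann rearrangement of an N-haloamide anion to an isocyanate and a halide ion.

So C1-N8 forms, C1-C5 breaks and N8-Cl2 breaks, and C5-N8 rises to a double bond. Do these changes come in one event, or does an intermediate stand between the two ends? Which of them runs ahead, and where does the negative charge go?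

Take the distances next. The two bonds that break have starting distances of their own, C1-C5 at 1.56 Å at the reactant end of the path and N8-Cl2 at 1.82 Å. The new bond finishes as C1-N8 at 1.45 Å at the product end of the path. The optimised structure between these ends has 2.20 Å for C1-N8 and 1.79 Å for C1-C5 and 2.38 Å for N8-Cl2 at the transition state.

How far has each bond come there? For this question, the bond orders are of Wiberg's kind, in the IAO basis and the charges are IAO charges, at B3LYP-D3(BJ)/ma-def2-SVP (with p functions on hydrogen). N8-Cl2 has made 62% of its change in bond order at the transition state, and C1-C5 has made 41% of its change in bond order. C1-N8 has made 21% of its change in bond order. As for the sequence, along the path N8-Cl2 changes before C1-N8, and along the path C1-N8 lags behind C1-C5. The three forming and breaking bonds have made 41% of their change in bond order on average at the transition state, and this is a central transition state. As for an intermediate, the path runs in one stage.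

What of the carbon's bonds to nitrogen and oxygen? The calculation has a bond order of 1.76 for C5-N8 at the transition state and a bond order of 1.58 for O9-C5.

Now the negative charge. On the departing atom the computed values are a charge of -0.14 e on Cl2 at the reactant end of the path and then a charge of -0.68 e on Cl2 at the transition state. On the nitrogen they are a charge of -0.53 e on N8 at the reactant end of the path and then a charge of -0.35 e on N8 at the transition state.

Now for the energies: here the level is ωB97M-V/def2-TZVP//B3LYP-D3(BJ)/ma-def2-SVP (with p functions on hydrogen) in a conductor-like polarizable continuum model of water, energies are told in free energy (harmonic, 1 M) and a barrier is measured from the minimum at the reactant end of the path, save where something else is named; the geometries were optimised in that medium too. The step has a 19.2 kcal/mol barrier above the minimum at the reactant end of the path, in free energy (harmonic, 1 M) at ωB97M-V/def2-TZVP//B3LYP-D3(BJ)/ma-def2-SVP (with p functions on hydrogen) in a conductor-like polarizable continuum model of water. Where does it end? It closes with a reaction energy that comes to -43.2 kcal/mol between the minima at the two ends of the path, in free energy (harmonic, 1 M) at ωB97M-V/def2-TZVP//B3LYP-D3(BJ)/ma-def2-SVP (with p functions on hydrogen) in a conductor-like polarizable continuum model of water.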